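Notes to self on this one. Start with the ring: in `C=C/[CH:3]=[N+:9](/C)[O-:4].C/[CH:8]=[CH:7]/C=O>>C=C[C@@H:3]1[N:9](C)[O:4][C@H:7](C=O)[C@H:8]1C` the reacting atoms C3, N9 and O4 of one molecule and C8 and C7 of the other make up a ring of five atoms at the saddle point. The step drawn here, read from left to right, is a 1,3-dipolar cycloaddition of a nitrone to an alkene. Reading the left side: C3 carries the vinyl group, N9 carries a methyl group and the formal positive charge, and O4 carries the formal negative charge. In the other molecule, C8 bears a methyl group and C7 bears the formyl group. Two bonds form, C3-C8 and O4-C7. C3-N9 drops to a single bond, and C8-C7 drops to a single bond too. The saddle point in question is exo, with formyl as the reference group, and s-cis.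

The saddle point and the minima on both sides were optimised at B3LYP-D3(BJ)/def2-SVP. Every other level below is a single point on those structures. How high is the barrier at the level that found them? What does the reaction energy come to there? And how far do both numbers differ from level to level?

For the energies, the level is B3LYP-D3(BJ)/def2-SVP in the gas phase, the energies are given in electronic energy and a barrier is counted from the separated molecules, unless something else is named. The calculation gives a barrier that comes to 11.4 kcal/mol in electronic energy above the separated molecules at B3LYP-D3(BJ)/def2-SVP in the gas phase. Beside it stands a reaction energy that comes to -20.0 kcal/mol in electronic energy between the separate, relaxed molecules of the two sides at B3LYP-D3(BJ)/def2-SVP in the gas phase.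

Now another functional on the same basis set. On those geometries the calculation yields a barrier that comes to 9.5 kcal/mol in electronic energy above the separated molecules at PBE0-D3(BJ)/def2-SVP//B3LYP-D3(BJ)/def2-SVP in the gas phase. For the overall step, this calculation has a reaction energy that comes to -27.3 kcal/mol in electronic energy between the separate, relaxed molecules of the two sides at PBE0-D3(BJ)/def2-SVP//B3LYP-D3(BJ)/def2-SVP in the gas phase. From B3LYP-D3(BJ)/def2-SVP to PBE0-D3(BJ)/def2-SVP//B3LYP-D3(BJ)/def2-SVP the barrier, counted from the separated molecules, falls by 1.9 kcal/mol; both barriers are in electronic energy in the gas phase.

Third functional, basis set still unchanged. Here the saddle point sits at a barrier that comes to 12.1 kcal/mol in electronic energy above the separated molecules at ωB97X-D/def2-SVP//B3LYP-D3(BJ)/def2-SVP in the gas phase. The two sides are separated by a reaction energy that comes to -28.7 kcal/mol in electronic energy between the separate, relaxed molecules of the two sides at ωB97X-D/def2-SVP//B3LYP-D3(BJ)/def2-SVP in the gas phase. From B3LYP-D3(BJ)/def2-SVP to ωB97X-D/def2-SVP//B3LYP-D3(BJ)/def2-SVP the barrier, counted from the separated molecules, moves by 0.7 kcal/mol: the two values count as about the same; both barriers are in electronic energy in the gas phase.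

Then keep that functional and change the basis set. Single points on the same geometries now come out with a barrier that comes to 18.4 kcal/mol in electronic energy above the separated molecules at ωB97X-D/def2-TZVP//B3LYP-D3(BJ)/def2-SVP in the gas phase. The step as a whole has a reaction energy that comes to -22.4 kcal/mol in electronic energy between the separate, relaxed molecules of the two sides at ωB97X-D/def2-TZVP//B3LYP-D3(BJ)/def2-SVP in the gas phase. From B3LYP-D3(BJ)/def2-SVP to ωB97X-D/def2-TZVP//B3LYP-D3(BJ)/def2-SVP the barrier, counted from the separated molecules, rises by 7.0 kcal/mol; both barriers are in electronic energy in the gas phase.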